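The forecaster sees the structures, the bonds that change, the level, the medium and the question asked. It sees no energy, no optimised geometry and no orbital from the calculation. Here on the board is what it has: `C[C:6](C)=[S+:5][O-:1].C[C:8]#[C:7]c1ccoc1>>C[C:6]1(C)[S:5][O:1][C:7](c2ccoc2)=[C:8]1C`.

As drawn, from left to right, this step is a 1,3-dipolar cycloaddition of a sulfine (a thiocarbonyl oxide) to an alkyne.

Partner A is `C[C:6](C)=[S+:5][O-:1]`, which bears O1, S5 and C6, and partner B is `C[C:8]#[C:7]c1ccoc1`, which bears C7 and C8. Let us read the drawing slowly. In partner A, C6 carries two methyl groups and a double bond to S5, and S5 carries O1, with a formal plus on sulfur and a formal minus on oxygen. In partner B, a triple bond joins C7 and C8, with a furan ring on C7 and a methyl group on C8. Two bonds form, C6-C8 and O1-C7, and a ring of five atoms closes through C6, S5, O1, C7 and C8. C6-S5 drops to a single bond. In the drawn product, C7 and C8 share a double bond.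

Now we follow the forecaster from those structures. The forecaster reasoned that the alkyne was not polarized by a strong acceptor and that the sulfine carbon was tertiary. It thought the barrier should therefore stand above those of activated dipolarophiles. The loss of the linear alkyne geometry should also cost bending energy. The forecaster reasoned that the carbon end of the dipole should have the larger frontier coefficient. C6-C8 should therefore be the more advanced bond, and O1-C7 should trail it mildly. The forecaster pictured both bonds midway between nonbonded contact and their final lengths, so that the transition state would be central.

Now we open the calculation and take one question at a time, geometry before energy. We begin with the new carbon-carbon contact, where the optimised structure has C6-C8 at 2.19 Å at the transition state. The forecast of 2.20 Å for C6-C8 came out 0.01 Å too long, which counts as a hit. Across the ring, at the new bond to oxygen, the same structure shows O1-C7 at 2.24 Å. The forecast of 2.35 Å for O1-C7 came out 0.11 Å too long, which counts as a hit. The finished ring has C6-C8 at 1.53 Å at the product end of the path and O1-C7 at 1.37 Å. Along the path the bonds change in one stage.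

We leave the lengths there and turn to the electrons between the atoms. The bond orders are of Wiberg's kind, in the IAO basis and the charges are IAO charges, at B3LYP-D3(BJ)/def2-SVP. The two new links show a C6-C8 bond order of 0.36 at the transition state and an O1-C7 bond order of 0.26. Around the rest of the ring we read a C6-S5 bond order of 1.26, a C8-C7 bond order of 2.33 and an S5-O1 bond order of 1.14. Set against the two ends of the path, C6-C8 stands at 37% of its change in bond order, and O1-C7 stands at 25% of its change in bond order. On average the two forming bonds stand at 31% of their change in bond order. The blind forecast that the transition state would be central does not hold: this is an early transition state.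

Now the orbitals of the two partners go on the board. For partner A the calculation has the HOMO of partner A at -6.4 eV at B3LYP-D3(BJ)/def2-SVP and the LUMO of partner A at -1.8 eV at B3LYP-D3(BJ)/def2-SVP. Partner B brings the HOMO of partner B at -6.1 eV at B3LYP-D3(BJ)/def2-SVP and the LUMO of partner B at -0.3 eV at B3LYP-D3(BJ)/def2-SVP. The gap from the HOMO of partner B to the LUMO of partner A at B3LYP-D3(BJ)/def2-SVP, 4.3 eV, is smaller than the gap from the HOMO of partner A to the LUMO of partner B at B3LYP-D3(BJ)/def2-SVP, 6.1 eV. Charge is the next question. Partner B has given up 0.06 e of charge at the transition state, and partner A has taken up 0.06 e of charge at the transition state.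

We have left the energies for the end of the board. What follows is electronic energy at ωB97M-V/def2-TZVP on geometries from B3LYP-D3(BJ)/def2-SVP in the gas phase wherever nothing else is named, with each barrier counted from the complex of the two partners. Across the whole step we have a reaction energy of -38.9 kcal/mol in electronic energy between the minima at the two ends of the path at ωB97M-V/def2-TZVP//B3LYP-D3(BJ)/def2-SVP in the gas phase. Now we split the climb into its parts: the 16.1 kcal/mol of electronic energy to distort partner A, the 14.4 kcal/mol of electronic energy to distort partner B and the electronic interaction energy of -14.8 kcal/mol between them add up to the barrier of 15.7 kcal/mol in electronic energy above the separated molecules at B3LYP-D3(BJ)/def2-SVP in the gas phase. One height remains, and the calculation gives a barrier of 32.2 kcal/mol in electronic energy above the complex of the two partners at ωB97M-V/def2-TZVP//B3LYP-D3(BJ)/def2-SVP in the gas phase. The blind forecast of 20.0 kcal/mol for the barrier in electronic energy above the complex of the two partners at ωB97M-V/def2-TZVP//B3LYP-D3(BJ)/def2-SVP in the gas phase came out 12.2 kcal/mol too low.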